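`CCOc1cccc(-[c:2]2[n:5][s:7][c:6](=O)[o:8]2)c1`

The reactant has a five-membered ring. C2 carries the aryl ring, with its ethoxy group in the meta position, and N5 is bonded to C2. S7 stands between N5 and C6, C6 carries the exocyclic oxygen, and O8 links C6 back to C2. The whole step, as drawn, is `CCOc1cccc(-[c:2]2[n:5][s:7][c:6](=O)[o:8]2)c1>>CCOc1cccc([C:2]#[N+:5][S-:7])c1.O=[C:6]=[O:8]`. As drawn, from left to right, this step is a loss of carbon dioxide from a 1,3,4-oxathiazol-2-one to a nitrile sulfide. Two ring bonds break, C2-O8 and S7-C6, and no new bond forms. C6, O8 and the exocyclic oxygen leave as carbon dioxide, while C2, N5 and S7 stay with the aryl ring.

The forecaster reasoned that nothing would offset the cost of rupture until late, since no new bond would form. It thought the only compensation would be the growing stability of the carbon dioxide fragment and of the nitrogen-sulfur dipole. It concluded that the barrier would be set by the fragmentation of a stable heterocycle into a dipole. The forecaster judged S7-C6 the weaker bond and expected C2-O8 to be stiffer, so S7-C6 should stretch ahead of C2-O8. The path should pass through one transition state, since a ring-opened zwitterion would have no stabilization to survive. The forecaster reasoned that the reaction would be uphill in electronic energy and that the carbon dioxide fragment would begin to pay back early. It concluded that the transition state would be central.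

Now to the calculation, taken on its own terms. Barriers are counted from the minimum at the reactant end of the path; unless something else is named they are given in electronic energy, in the gas phase, at B3LYP-D3(BJ)/def2-SVP. The bond orders are of Wiberg's kind, in the IAO basis. How long are C2-O8 and S7-C6 at the start of the stretch? At 1% of the stretch of the path in which the bonds change the electronic energy at B3LYP-D3(BJ)/def2-SVP in the gas phase is 6.2 kcal/mol above the minimum at the reactant end of the path, with C2-O8 at 1.46 Å (bond order 0.95), S7-C6 at 1.83 Å (0.98).

Where does the transition state lie? The transition state comes at 47% of the stretch of the path in which the bonds change. The blind forecast that the transition state would be central does not hold: judged by how far the bond changes have come, the transition state is late. How high is that saddle point? The path carries a 32.9 kcal/mol barrier in electronic energy above the minimum at the reactant end of the path at B3LYP-D3(BJ)/def2-SVP in the gas phase. Beside it stands a 40.1 kcal/mol barrier in electronic energy above the minimum at the reactant end of the path at ωB97M-V/def2-TZVP//B3LYP-D3(BJ)/def2-SVP in the gas phase. On the height, the blind forecast of 35.0 kcal/mol for the barrier in electronic energy above the minimum at the reactant end of the path at B3LYP-D3(BJ)/def2-SVP in the gas phase was 2.1 kcal/mol too high.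

Which of C2-O8 and S7-C6 moves first? The blind forecast that S7-C6 would change before C2-O8 along the path does not hold: along the path S7-C6 lags behind C2-O8. C2-O8 is half changed at 31% of the stretch of the path in which the bonds change, and S7-C6 is half changed at 49% of that stretch. How many stages does the path have? The blind forecast that the path would run in one stage holds: the path runs in one stage.

What remains of C2-O8 and S7-C6 a little further on? At 50% of the stretch of the path in which the bonds change the electronic energy at B3LYP-D3(BJ)/def2-SVP in the gas phase is 32.7 kcal/mol above the minimum at the reactant end of the path, with C2-O8 at 2.10 Å (bond order 0.22), S7-C6 at 2.20 Å (0.51). The point at 50% of that stretch is not the path's end: its energy stands 24.9 kcal/mol above the minimum at the product end of the path. The calculation gives a reaction energy in electronic energy between the minima at the two ends of the path at B3LYP-D3(BJ)/def2-SVP in the gas phase that comes to 7.8 kcal/mol.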